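The nitrone `C/[N+:4]([O-:9])=[CH:5]/C1CC1` carries a methyl group and O9 on N4, which holds the formal positive charge, while O9 holds the formal negative one. Its C5 bears a cyclopropyl group and one hydrogen. The imine `C1CC1[N:6]=[CH2:2]` has a second cyclopropyl group, this one on N6, and its C2 is a methylene end.

As drawn, the step runs `C/[N+:4]([O-:9])=[CH:5]/C1CC1.C1CC1[N:6]=[CH2:2]>>C[N:4]1[O:9][CH2:2][N:6](C2CC2)[C@H:5]1C1CC1`.

As drawn, from left to right, this step is a 1,3-dipolar cycloaddition of a nitrone to an imine.

Reading the two sides against each other, C5-N6 forms and O9-C2 forms. C5-N4 drops to a single bond, and N6-C2 drops to a single bond. At the saddle point the reacting atoms form a ring of five atoms, in the endo arrangement.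

The saddle point and the minima on both sides were optimised at B3LYP-D3(BJ)/def2-SVP. Every other level here is a single point on those geometries.

Two further levels stand open. How far does the barrier differ at B3LYP-D3(BJ)/6-31G(d), which departs from the geometry's level in its basis set? And how far at M06-2X/6-311+G(d,p), which departs from it in functional and basis set alike?

Energies enter the account here. Unless something else is named, barriers are counted from the separated molecules and given in electronic energy, in the gas phase, at B3LYP-D3(BJ)/def2-SVP.

On the question of the basis set, with B3LYP-D3(BJ)/def2-SVP as the reference, B3LYP-D3(BJ)/6-31G(d)//B3LYP-D3(BJ)/def2-SVP moves the barrier, counted from the separated molecules, by no more than 0.3 kcal/mol, in electronic energy in the gas phase: the two values count as about the same. On the question of functional and basis set at once, with B3LYP-D3(BJ)/def2-SVP as the reference, M06-2X/6-311+G(d,p)//B3LYP-D3(BJ)/def2-SVP gives a barrier, counted from the separated molecules, that is 3.0 kcal/mol higher, in electronic energy in the gas phase.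

What does the barrier itself come to at each level? For the saddle point of this one step, level after level on the same structures (the saddle point and the minima on both sides, from B3LYP-D3(BJ)/def2-SVP), the barrier in electronic energy above the separated molecules in the gas phase reads 7.8 kcal/mol at B3LYP-D3(BJ)/def2-SVP, 8.1 kcal/mol at B3LYP-D3(BJ)/6-31G(d) and 10.8 kcal/mol at M06-2X/6-311+G(d,p).

And how far does the product `CN1OCN(C2CC2)[C@H]1C1CC1` lie in energy from the two reactants? The calculation gives a -21.0 kcal/mol reaction energy in electronic energy between the separate, relaxed molecules of the two sides at B3LYP-D3(BJ)/def2-SVP in the gas phase. Next stands a -21.1 kcal/mol reaction energy in electronic energy between the separate, relaxed molecules of the two sides at B3LYP-D3(BJ)/6-31G(d)//B3LYP-D3(BJ)/def2-SVP in the gas phase. Last comes a -26.1 kcal/mol reaction energy in electronic energy between the separate, relaxed molecules of the two sides at M06-2X/6-311+G(d,p)//B3LYP-D3(BJ)/def2-SVP in the gas phase.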